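Notes to self on the ring contraction of `N[C:4]1=[C:8](N)C[NH:6][C:7]([NH2:5])=[N:2]1`. Bookkeeping of the bonds comes at the top: N6-C8 forms and N6-C7 breaks. That is the whole list of bonds made and broken as drawn.

Reading the reactant: a six-membered ring in which N6 sits between a methylene carbon and C7, and C7 also carries the amino nitrogen N5 and is double-bonded to N2. C4 and C8 share the ring double bond, and each bears an amino group. In the product `N/[C:4](=[N:2]/[C-:7]=[NH2+:5])[C:8]1(N)C[NH:6]1` N6 has left C7 and is attached to C8, so N6, C8 and the methylene carbon make a three-membered ring. Along the way C4-C8 and N2-C7 drop to single bonds, and C4-N2 and C7-N5 rise to double bonds. C7 is left with only N2 and N5 as neighbours and is drawn with a negative formal charge, while N5 is drawn with the positive one. At the saddle point five of the six labelled atoms form a ring, and one of the changing bonds lies outside it.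

The saddle point and the minima on both sides were optimised at B3LYP-D3(BJ)/def2-SVP; the other levels are single points on those structures. Questions to keep open: how high is the climb to this saddle point? What number does each of the other levels attach to it? What does the dispersion term contribute?

Convention before any energy: unless something else is named, an energy here is an electronic energy at B3LYP-D3(BJ)/def2-SVP in the gas phase, and a barrier is counted from the minimum at the reactant end of the path.

For the climb, with the saddle point and the minima on both sides kept as optimised at B3LYP-D3(BJ)/def2-SVP, the barrier in electronic energy above the minimum at the reactant end of the path in the gas phase comes to 82.2 kcal/mol at B3LYP-D3(BJ)/def2-SVP, 82.6 kcal/mol at B3LYP/def2-SVP and 91.7 kcal/mol at M06-2X/def2-TZVP.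

Reaction energies next. The geometry's own level has a reaction energy in electronic energy between the minima at the two ends of the path at B3LYP-D3(BJ)/def2-SVP in the gas phase that comes to 51.6 kcal/mol. Without the dispersion term the calculation finds a reaction energy in electronic energy between the minima at the two ends of the path at B3LYP/def2-SVP//B3LYP-D3(BJ)/def2-SVP in the gas phase that comes to 51.2 kcal/mol. The third level yields a reaction energy in electronic energy between the minima at the two ends of the path at M06-2X/def2-TZVP//B3LYP-D3(BJ)/def2-SVP in the gas phase that comes to 49.8 kcal/mol.

Now the shifts of the barrier. On the dispersion term: at B3LYP-D3(BJ)/def2-SVP, in electronic energy, the D3(BJ) dispersion term moves the barrier, counted from the minimum at the reactant end of the path, by 0.5 kcal/mol, which counts as about the same. For the other level, in electronic energy in the gas phase, the change from B3LYP-D3(BJ)/def2-SVP to M06-2X/def2-TZVP//B3LYP-D3(BJ)/def2-SVP raises the barrier, counted from the minimum at the reactant end of the path, by 9.5 kcal/mol.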